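What does the transition state of the following step look like, and how high does the calculation place it? The reaction as drawn is `[O:3]=[C:4](N(c1cc([N+]([O-])=O)c(cc1)CO)[C@H]1CCCNC1)[O:6][C:7](C)([CH3:9])C>>C[C:7](=[CH2:9])C.[N+]([O-])(c1cc(ccc1CO)N([C@H]1CCCNC1)[C:4]([OH:3])=[O:6])=O`. In kind, the step is a loss of isobutene from a tert-butyl carbamate.

The labels come first. C7 is the central carbon of the tert-butyl group, and C9 is one of its three methyl carbons, bearing H9. O6 joins C7 to C4, the carbonyl carbon, which has its double bond to O3 and also carries a nitrogen. That nitrogen bears an aromatic ring with nitro and hydroxymethyl groups, along with a saturated six-membered ring that holds a second nitrogen.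

Setting the two sides of the drawing against each other, O3-H9 forms, while C7-O6 and C9-H9 break. C4-O3 becomes a single bond, O6-C4 rises to a double bond, and C7-C9 becomes double.

How long are the three reacting bonds at the transition state, and how do those lengths compare with the two sides? The optimised reactant has C7-O6 measuring 1.46 Å in the path's first minimum and C9-H9 measuring 1.09 Å at the reactant end of the path. The transition state has 1.38 Å for O3-H9 and 2.15 Å for C7-O6 and 1.26 Å for C9-H9. In the product, the calculation yields O3-H9 measuring 0.98 Å at the path's end.

For what comes next, GFN2-xTB provided the Wiberg bond orders. What bond orders do the three reacting bonds carry at the saddle point? The structure has an O3-H9 bond order of 0.29 at the saddle point, a C7-O6 bond order of 0.22 and a C9-H9 bond order of 0.53. And the three bonds whose drawn order differs between the two sides? Here the calculation shows a C4-O3 bond order of 1.34, an O6-C4 bond order of 1.42 and a C7-C9 bond order of 1.36.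

How high does this structure lie, and where do the products lie? OrbMol v2 (a neural network potential) provided energies and geometries. The potential stands in for ωB97M-V with def2-TZVPD. A small network taught on similar steps at the potential's target DFT level corrected each electronic energy. In what follows, the scale is gas-phase electronic energy, from the starting minimum. The step carries an activation barrier of 42.4 kcal/mol. Its balance is an energy of reaction of 12.1 kcal/mol between the two end minima, with the products together as one complex. The barrier comes from a single initial conformer. Electronic energies hold no zero-point energy, while a hydrogen moves in this step.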